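`CC(C)(C)[N:1]=[N+:5]=[N-:6].C[C:9]#[C:2]Br`

Look at the labels: which bonds have to be made and broken between N1, N5, N6, C2 and C9? The reaction as drawn is `CC(C)(C)[N:1]=[N+:5]=[N-:6].C[C:9]#[C:2]Br>>CC(C)(C)[n:1]1[n:5][n:6][c:9](C)[c:2]1Br`. The step drawn here, read from left to right, is a 1,3-dipolar cycloaddition of an azide to an alkyne.

Start on the left. One molecule is tert-butyl azide, `CC(C)(C)[N:1]=[N+:5]=[N-:6]`: a chain of three nitrogens, N1, N5 and N6, with the tert-butyl group on N1. As drawn, N1 has a double bond to N5 and N5 has a double bond to N6; N5 bears a formal positive charge and N6 a formal negative charge. The other molecule is `C[C:9]#[C:2]Br`, an alkyne with a triple bond between C9 and C2. What stands on each end of it? C9 carries a methyl group and C2 a bromine atom, and neither carbon bears a hydrogen.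

Which atoms pair up? N1, the nitrogen with the tert-butyl group, bonds to C2, the carbon with the bromine: N1-C2 forms. N6, the bare end of the azide chain, bonds to C9, the carbon with the methyl group: N6-C9 forms. And what breaks? Nothing, as drawn: no atom leaves either molecule, and all of them stand in `C[c:9]1[n:6][n:5][n:1](C(C)(C)C)[c:2]1Br`. The connections N1-N5, N5-N6 and C2-C9 all remain, and the drawn double bonds and the triple bond become bonds of the product's ring. Which nitrogen gains no new partner? N5, the middle atom of the chain.

What is new in the product? A triazole ring of five atoms, closed through N1-C2 and N6-C9, with the tert-butyl group on N1, the bromine on C2 and the methyl group on C9, and with no formal charges drawn.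

B3LYP-D3(BJ)/def2-SVP for energies, geometries and harmonic frequencies alike, ideal gases at 298.15 K and 1 atm each; in this class two molecules meet at the saddle point, and barriers count from the separated molecules. A Gibbs free energy of activation adds to the electronic barrier the changes in zero-point energy, thermal enthalpy and, times minus the temperature, entropy. A correction of +12.2 kcal/mol leads from 16.3 kcal/mol in electronic energy to 28.5 kcal/mol in free energy. Two molecules become one unit at the saddle point, so free motion turns into vibration: the entropy term alone comes to +11.8 kcal/mol. Four in five of 132 counted reactions of the class show a correction from +11.5 kcal/mol to +14.1 kcal/mol, median +12.4 kcal/mol; here it lies inside that range. Among these reactions a correction of +12.4 kcal/mol brought the electronic barrier to the one in free energy, within a margin of 1.7 kcal/mol, in at least four cases in five. For this reaction the sum is 28.7 kcal/mol, the computed barrier 28.5 kcal/mol: a gap of 0.2 kcal/mol, inside the margin.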